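What the forecaster could see were the drawn structures of the two reactants and of the product, the list of bonds that change, and the setting in which the answer was wanted; what it could not see was any number of the calculation. The whole step is `C[C:5]#[N+:4][O-:6].CC(=O)C1=CC(=O)[CH:7]=[CH:9]C1=O>>CC(=O)C1=CC(=O)[C@@H:7]2[C:5](C)=[N:4][O:6][C@@H:9]2C1=O`. To fix names, partner A is `C[C:5]#[N+:4][O-:6]`, which bears N4, C5 and O6, and partner B is `CC(=O)C1=CC(=O)[CH:7]=[CH:9]C1=O`, which bears C7 and C9. Read off the drawing, C5-C7 forms and O6-C9 forms, and with N4 these atoms close a five-membered ring fused to the six-membered ring of partner B. In the drawn structures C5-N4 goes from a triple bond to a double bond and C7-C9 drops to a single bond. C7 and C9 each stand next to a ring carbonyl group, and an acetyl group sits on the opposite side of that six-membered ring. C5 bears a methyl group.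

From these features the forecaster reasoned that both new bonds would form in a single transition state. It reasoned that the two ring carbonyl groups and the acetyl group should leave the alkene electron-poor, with an acceptor orbital lying low. The forecaster mistakenly thought that this orbital would pair best with the carbon end of the other reactant, though in a nitrile oxide the nucleophilic end, with the larger HOMO coefficient, is the oxygen. The contact at carbon was therefore expected to be the tighter of the two at the saddle point, with the contact at oxygen expected to be the longer one. On the barrier, the forecaster argued that an alkene activated in this way, meeting a compact and reactive reagent, should react more easily than an unactivated alkene would. It reasoned that lost freedom of motion and some disturbance of the conjugated ring would keep the barrier from vanishing. Finally, the forecaster judged that trading pi bonding for two sigma bonds should release much energy, and that this release should push the transition state toward the reactant side.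

The geometry of the saddle point comes first. In the optimised structure the reacting atoms form a ring of five atoms, and the carbon-carbon contact appears as C5-C7 measuring 2.14 Å at the transition state. For this distance, the forecast of 2.20 Å for C5-C7 is 0.06 Å longer than the calculated value and counts as a hit. The same bond ends as C5-C7 measuring 1.53 Å at the product end of the path. The carbon-oxygen contact at the saddle point is found as O6-C9 measuring 2.23 Å at the transition state. The forecast of 2.40 Å for O6-C9 is 0.17 Å longer than the calculated value. At the end of the path this contact has become O6-C9 measuring 1.45 Å at the product end of the path.

Lengths say where the atoms are; how far the bonding has changed needs another quantity, and here by bond order is meant the Wiberg bond order in the IAO basis, by charge the IAO charge, at B3LYP-D3(BJ)/def2-SVP. On that scale C5-C7 stands at 34% of its change in bond order at the transition state, and O6-C9 stands at 27% of its change in bond order. Within partner B the calculation has C7-C9 with a bond order of 1.49, and within partner A C5-N4 with a bond order of 2.09. The course of these changes is also recorded: along the path the bonds change in one stage. Concerning the place of the saddle point along the path, the blind forecast that the transition state would be early holds: this is an early transition state.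

The orbital energies of the separate reactants bear on the pairing of the two molecules: the gap from the HOMO of partner B to the LUMO of partner A at B3LYP-D3(BJ)/def2-SVP, 8.1 eV, is larger than the gap from the HOMO of partner A to the LUMO of partner B at B3LYP-D3(BJ)/def2-SVP, 2.8 eV. At the saddle point itself, partner A has given up 0.09 e of charge at the transition state.

There remain the energies, and for these a convention has to be stated: what follows is enthalpy at ωB97M-V/def2-TZVP on geometries from B3LYP-D3(BJ)/def2-SVP in the gas phase wherever nothing else is named, with each barrier counted from the separated molecules. The step as a whole has a reaction energy in enthalpy between the separate, relaxed molecules of the two sides at ωB97M-V/def2-TZVP//B3LYP-D3(BJ)/def2-SVP in the gas phase that comes to -40.5 kcal/mol. The climb to the saddle point comes out as a barrier in enthalpy above the separated molecules at ωB97M-V/def2-TZVP//B3LYP-D3(BJ)/def2-SVP in the gas phase that comes to 6.9 kcal/mol. Set against that figure, the blind forecast of 10.0 kcal/mol for the barrier in enthalpy above the separated molecules at ωB97M-V/def2-TZVP//B3LYP-D3(BJ)/def2-SVP in the gas phase lies 3.1 kcal/mol over the calculated value.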